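`CC(C)/[CH:7]=[S+:6]/[O-:3].c1coc([CH:1]=[CH2:5])c1>>CC(C)[C@@H:7]1[S:6][O:3][C@H:1](c2ccco2)[CH2:5]1`

`CC(C)/[CH:7]=[S+:6]/[O-:3].CCC[CH:1]=[CH2:5]>>CCC[C@@H:1]1[O:3][S:6][C@H:7](C(C)C)[CH2:5]1`

Taken from left to right as drawn, the one reaction is a 1,3-dipolar cycloaddition of a sulfine (a thiocarbonyl oxide) to an alkene and so is the other.

One swap separates the two: a 2-furyl group in the 2-furyl member, a propyl group in the propyl member. Left-hand side of both: the sulfine `CC(C)/[CH:7]=[S+:6]/[O-:3]`, with a C7-S6 double bond, a formal positive charge on S6 and a formal negative charge on O3, plus one alkene. For the 2-furyl member that alkene is `c1coc([CH:1]=[CH2:5])c1`, for the propyl member `CCC[CH:1]=[CH2:5]`; in each, the double bond joins C1 to the methylene end C5. Right-hand side: one molecule per member, `CC(C)[C@@H:7]1[S:6][O:3][C@H:1](c2ccco2)[CH2:5]1` for the 2-furyl member and `CCC[C@@H:1]1[O:3][S:6][C@H:7](C(C)C)[CH2:5]1` for the propyl member, each with a five-membered ring of C7, S6, O3, C1 and C5. New in that ring are two bonds, C7-C5 and O3-C1. C7-S6 drops to a single bond, C5-C1 drops to a single bond, and the formal charges are gone. No bond breaks outright in the drawing. The swapped group sits directly on C1, an atom whose bonds change: an alkene carbon on the left, a ring carbon bonded to O3 and C5 on the right.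

One definition serves both members: right-hand side less left-hand side, taken between the separate, relaxed molecules of the two sides; neither the kind of energy nor the medium changes: each number is an electronic reaction energy in the gas phase; the same structures, those optimised at B3LYP-D3(BJ)/def2-SVP, are used at both levels; two reaction energies within 1.0 kcal/mol of each other are too close to call; otherwise the more negative one is named as the lower.

At M06-2X/def2-TZVP the 2-furyl member shows a reaction energy of -32.9 kcal/mol, the propyl member one of -39.6 kcal/mol; the propyl member's reaction energy is the lower of the two, by 6.7 kcal/mol.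

At ωB97M-V/def2-TZVP the reaction energy of the 2-furyl member is -32.8 kcal/mol and that of the propyl member -38.9 kcal/mol, so that the propyl member lies 6.1 kcal/mol lower.

The difference, the propyl member's reaction energy less the 2-furyl member's, is itself a reaction energy: that of a formal exchange, the propyl member's reaction run forwards and the 2-furyl member's run backwards.

From M06-2X/def2-TZVP to ωB97M-V/def2-TZVP, +0.1 kcal/mol is the shift of the 2-furyl member's reaction energy and +0.7 kcal/mol that of the propyl member's; the difference between the two changes by 0.6 kcal/mol, from -6.7 kcal/mol to -6.1 kcal/mol.

From 376 reactions of this class 480 pairs were formed and counted: by size, reaction energies shift by 0.6 kcal/mol in the median and differences change by 0.3 kcal/mol; eight in ten differences change by no more than 0.7 kcal/mol; of 354 pairs with a lower member at M06-2X/def2-TZVP, that member is still the lower at ωB97M-V/def2-TZVP in 334, the other one in none, and the call is too close in 20; this pair is part of that count.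

Given a further pair from this class, estimate the difference at ωB97M-V/def2-TZVP by the one at M06-2X/def2-TZVP; eight times out of ten the two lie within 0.7 kcal/mol; the ranking is kept in 334 of 354 ranked pairs; one reaction energy alone shifts by 0.6 kcal/mol in the median, at least double the 0.3 kcal/mol of a difference; the counts compare one setting with the other and give no verdict on either level.

This pair's own difference changes by 0.6 kcal/mol between the two settings, within the rule's 0.7 kcal/mol; at M06-2X/def2-TZVP as at ωB97M-V/def2-TZVP, the lower reaction energy belongs to the propyl member.

How often such an estimate holds was counted on some computed cases of the class; for further cases it may hold less often.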